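Question: how does `CO/C(C)=C(/N)C#N` fragment into `COC#N` and `CC#CN`, where does the transition state lie, and how high is the barrier?

The labelled reaction is `C[O:3]/[C:4](C)=[C:9](/N)[C:7]#N>>C[O:3][C:7]#N.C[C:4]#[C:9]N`. As drawn, the reactant is an alkene whose two carbons are C4 and C9. C4 carries a methyl group and the methoxy group, whose oxygen is O3. C9 carries an amino group and the cyano group, whose carbon is C7. In the products O3 is attached to C7, and the alkene carbons have become the two carbons of an alkyne that keeps the methyl and the amino group. Three bonds therefore change as drawn. O3-C7 forms. C9-C7 breaks. C4-O3 breaks. The reacting atoms O3, C4, C9 and C7 make up a ring of four atoms in the transition state.

What would one expect from the structures alone? The forecaster reasoned that the lone pairs on O3 would reach for C7 as the most electrophilic site present. It expected the oxygen to begin bonding to C7 while its bond to C4 would still be largely kept. The forecaster pictured the oxygen bridging both carbons, with the two cleavages expected only afterwards. The path should thus show a phase of bond making and then a phase of bond breaking across one saddle point. The forecaster judged both products to be high in energy, so the transition state should come late and look like the products. The four-centre geometry and the loss of conjugation in the reactant should make the barrier very high in the forecaster's view.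

Now the path itself, from the reactant end to the product end. Two conventions are needed. For the energies, unless something else is named, an energy here is an electronic energy at B3LYP-D3(BJ)/def2-SVP in the gas phase, and a barrier is counted from the minimum at the reactant end of the path. For the bonds, the bond orders are of Wiberg's kind, in the IAO basis and the charges are IAO charges.

The place to look at is the top of the profile, where all three forming or breaking bonds of the ring can be inspected side by side. The calculation finds that 47% into the stretch of the path in which the bonds change, the electronic energy at B3LYP-D3(BJ)/def2-SVP in the gas phase stands at 79.0 kcal/mol above the minimum at the reactant end of the path; O3-C7 is 1.48 Å long (bond order 0.76), C9-C7 is 1.56 Å long (0.81), C4-O3 is 2.01 Å long (0.36). On the location of the saddle point, the blind forecast that the transition state would be late does not hold: judged by how far the bond changes have come, the transition state is central.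

How high is the top? The calculation gives a 79.0 kcal/mol barrier in electronic energy above the minimum at the reactant end of the path at B3LYP-D3(BJ)/def2-SVP in the gas phase. A single-point energy on the same geometry gives an 84.5 kcal/mol barrier in electronic energy above the minimum at the reactant end of the path at ωB97M-V/def2-TZVP//B3LYP-D3(BJ)/def2-SVP in the gas phase. On the height, the blind forecast of 68.0 kcal/mol for the barrier in electronic energy above the minimum at the reactant end of the path at B3LYP-D3(BJ)/def2-SVP in the gas phase came out 11.0 kcal/mol too low.

Do the three bonds change as one? According to the calculation, along the path C9-C7 lags behind O3-C7. Likewise, along the path C9-C7 lags behind C4-O3. The two bonds to the oxygen remain to be set against each other, and here the blind forecast that O3-C7 would change before C4-O3 along the path stays open: the calculation does not settle it. On the number of phases, the forecast that the path would run in two stages does not hold: the path has a single stage.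

What is left to look at is the end of the stretch, where the two fragments should be recognisable by their bonds. The calculation finds that 100% into the stretch of the path in which the bonds change, the electronic energy at B3LYP-D3(BJ)/def2-SVP in the gas phase stands at 56.9 kcal/mol above the minimum at the reactant end of the path; O3-C7 is 1.29 Å long (bond order 1.14), C9-C7 is 2.29 Å long (0.10), C4-O3 is 2.55 Å long (0.01).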